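Name the bonds by their atom labels as you read `C/[N:1]=[N+:6](\C)[N-:9]C(=O)C(F)(F)F.FC[C:5]#[CH:7]>>C[N:1]1[N:6](C)[N:9](C(=O)C(F)(F)F)[C:5](CF)=[CH:7]1`: which have to be made, and which broken? The step drawn here, read from left to right, is a 1,3-dipolar cycloaddition of an azimine to an alkyne. Two bonds form, N1-C7 and N9-C5. On the left, N1 and C7 stand in separate molecules, and so do N9 and C5. And what is broken? Nothing is broken outright: no atom leaves its partner. N1-N6 is a double bond on the left and drops to a single bond in the product. C7-C5 is a triple bond on the left and a double bond on the right.

Now take the molecules one at a time. The first is `C/[N:1]=[N+:6](\C)[N-:9]C(=O)C(F)(F)F`, a chain of three nitrogens, with N6 in the middle. N6 carries a methyl group and the formal positive charge, and N9 carries the formal negative charge. Its partner is `[CH:7]#[C:5]CF`, a terminal alkyne. Which end of the alkyne meets which end of the chain? C5, with its fluoromethyl group, bonds to N9, with its trifluoroacetyl group. C7, with its hydrogen, bonds to N1, with its methyl group. What do you have on the right, then? You have `C[N:1]1[CH:7]=[C:5](CF)[N:9](C(=O)C(F)(F)F)[N:6]1C`, a molecule with a five-membered ring of three nitrogens and two carbons. And the formal charges? The product is drawn with none, on N6 and N9 alike.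

One set of geometries, optimised at B3LYP-D3(BJ)/def2-SVP, serves both levels; a reaction energy is the difference between the separate, relaxed molecules of the two sides; the energies are electronic, in the gas phase. This step's reaction energy is -61.3 kcal/mol at M06-2X/def2-TZVP and -63.7 kcal/mol at ωB97M-V/def2-TZVP: a shift of -2.4 kcal/mol. For this class (413 counted steps), the median shift is -2.8 kcal/mol, with eight of ten between -3.7 kcal/mol and -1.8 kcal/mol; this step, one of those counted, lies inside that span. For a further step of this class, the class's rule gives that step's reaction energy at ωB97M-V/def2-TZVP as the one at M06-2X/def2-TZVP less 2.8 kcal/mol; 1.0 kcal/mol is the margin (how far that span reaches from its median); that margin is on the change of level alone. Worked on this step, -61.3 kcal/mol less 2.8 kcal/mol makes -64.1 kcal/mol, against -63.7 kcal/mol at ωB97M-V/def2-TZVP, 0.4 kcal/mol away, inside the margin.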